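Faced with `C=[C:8](C)[CH:4](N)[CH2:5][OH:7]>>C=[C:8](C)/[CH:5]=[CH:4]/N.[OH2:7]`, the forecaster thought of a neutral loss of water from C5 joined to a shift of the isopropenyl group from C4 to C5. As drawn, C4 carries the amino group and the alkene carbon C8, while C5 carries the hydroxyl oxygen O7 and the hydrogen H5. O7-H5 and C5-C8 form; C5-H5, C4-C8 and C5-O7 break; C4-C5 rises to a double bond. In `C=[C:8](C)/[CH:5]=[CH:4]/N` the amino group stays on C4, and C8 is bonded to C5.

The forecaster reasoned that with no acid or base at hand everything would have to pass through one cyclic transition state. It thought the hydroxyl group a poor leaving group when unprotonated. The forecaster argued that the hydrogen would have to travel from carbon to oxygen through a three-center arrangement. C8 would also have to bridge C4 and C5. Such a neutral transition state should be very costly. The amino group on C4 should help somewhat by donating electron density as C4-C8 loosens, and the alkene should bridge more readily than an alkyl group would. The forecaster concluded that these aids would leave the step beyond thermal reach.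

The forecaster expected C5-O7 to be stretched at the transition state, since water should be close to expelled before the migration could finish. It expected C4-C8 to be partly broken at that point, with C8 bridging both carbons. The forecaster judged the loss of water and the hydrogen transfer to be the costly events. With those events and the conjugated product in view, the forecaster expected a late transition state.

Energies come next, and what follows is electronic energy at ωB97M-V/def2-TZVP on geometries from B3LYP-D3(BJ)/def2-SVP in the gas phase wherever nothing else is named, with each barrier counted from the minimum at the reactant end of the path. For the climb out of `C=C(C)C(N)CO`, the calculation gives a barrier in electronic energy above the minimum at the reactant end of the path at ωB97M-V/def2-TZVP//B3LYP-D3(BJ)/def2-SVP in the gas phase that comes to 83.9 kcal/mol. The blind forecast of 72.0 kcal/mol for the barrier in electronic energy above the minimum at the reactant end of the path at ωB97M-V/def2-TZVP//B3LYP-D3(BJ)/def2-SVP in the gas phase lies 11.9 kcal/mol under the calculated value. The overall change to `C=C(C)/C=C/N` and `O` comes with a reaction energy of 2.5 kcal/mol in electronic energy between the minima at the two ends of the path at ωB97M-V/def2-TZVP//B3LYP-D3(BJ)/def2-SVP in the gas phase.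

Now the geometry, beginning with the bond that C8 must leave. The path opens with C4-C8 measuring 1.52 Å at the reactant end of the path and continues to C4-C8 measuring 1.54 Å at the transition state. The forecast of 2.05 Å for C4-C8 is 0.51 Å longer than the calculated value.

The oxygen on C5 comes next. This bond shows C5-O7 measuring 1.42 Å at the reactant end of the path and then C5-O7 measuring 2.04 Å at the transition state. The forecast of 2.00 Å for C5-O7 is 0.04 Å shorter than the calculated value and counts as a hit.

For the hydrogen in transit, the optimised structure has C5-H5 measuring 1.11 Å at the reactant end of the path and then C5-H5 measuring 1.41 Å at the transition state. Its new partner shows O7-H5 measuring 1.09 Å and ends with O7-H5 measuring 0.97 Å at the product end of the path. The remaining new bond has C5-C8 measuring 2.28 Å at the transition state and ends with C5-C8 measuring 1.46 Å at the product end of the path.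

What do the electrons do along the way? The charges are IAO charges and the bond orders are of Wiberg's kind, in the IAO basis, at B3LYP-D3(BJ)/def2-SVP. The tally for the moving hydrogen is 0.10 e on H5 at the reactant end of the path and then 0.31 e on H5 at the transition state. For the carbon it leaves, the tally is -0.02 e on C5 at the reactant end of the path and then -0.24 e on C5 at the transition state.

How far each bond has travelled is the remaining question. For the hydrogen, C5-H5 has made 61% of its change in bond order, and O7-H5 has made 59% of its change in bond order. On the departure of the oxygen, C5-O7 has made 48% of its change in bond order. The two carbon-carbon bonds of the shift are the other pair: C5-C8 has made 8% of its change in bond order, and C4-C8 has made 6% of its change in bond order. On average the several forming and breaking bonds stand at 36% of their change in bond order, with a synchronicity of 0.59 at the transition state.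

That leaves the position of the transition state along the path. The blind forecast that the transition state would be late does not hold: the transition state is early.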